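Two bonds have to be made in `c1ccc([N-:2][N+:7]#[CH:5])cc1.N#CC[N:6]=[CH2:1]>>N#CC[N:6]1[CH:5]=[N:7][N:2](c2ccccc2)[CH2:1]1`: C5-N6 and N2-C1. No bond is drawn as breaking outright, yet the drawing shows other changes: C5-N7 is triple on the left and double on the right, and N6-C1 drops to a single bond. The phenyl group stays on N2 and the cyano-bearing arm stays on N6. With C5 joined to N6 and N2 joined to C1, a ring of five atoms closes, running N6, C5, N7, N2, C1.

As drawn, from left to right, this step is a 1,3-dipolar cycloaddition of a nitrile imine to an imine.

How high is the pass between the two ends of this path? And when a chemist asks for the barrier, which number is meant: which kind of energy, and counted from where?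

One saddle point can carry several correct numbers. The bookkeeping comes ahead of any figure: barriers are counted from the separated molecules; unless something else is named they are given in electronic energy, in the gas phase, at ωB97M-V/def2-TZVP//B3LYP-D3(BJ)/def2-SVP. On that footing the calculation finds a 5.3 kcal/mol barrier in electronic energy above the separated molecules at ωB97M-V/def2-TZVP//B3LYP-D3(BJ)/def2-SVP in the gas phase.

That is the plainest count, and the corrections go on one at a time. Zero-point energy is the vibrational energy that a molecule still holds at absolute zero. With that term in the count, the step carries a 6.4 kcal/mol barrier in electronic energy with zero-point energy above the separated molecules at ωB97M-V/def2-TZVP//B3LYP-D3(BJ)/def2-SVP in the gas phase. Enthalpy comes next, with a 6.0 kcal/mol barrier in enthalpy above the separated molecules at ωB97M-V/def2-TZVP//B3LYP-D3(BJ)/def2-SVP in the gas phase. Free energy is the number I plan with, and here the step shows an 18.2 kcal/mol barrier in free energy (harmonic, 1 atm) above the separated molecules at ωB97M-V/def2-TZVP//B3LYP-D3(BJ)/def2-SVP in the gas phase. A change in the handling of the low modes brings a 19.6 kcal/mol barrier in free energy (low modes after Grimme, 1 atm) above the separated molecules at ωB97M-V/def2-TZVP//B3LYP-D3(BJ)/def2-SVP in the gas phase. The last switch is the standard state, which brings a 16.3 kcal/mol barrier in free energy (harmonic, 1 M) above the separated molecules at ωB97M-V/def2-TZVP//B3LYP-D3(BJ)/def2-SVP in the gas phase and, with the Grimme low modes, a 17.7 kcal/mol barrier in free energy (low modes after Grimme, 1 M) above the separated molecules at ωB97M-V/def2-TZVP//B3LYP-D3(BJ)/def2-SVP in the gas phase.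

All of these start from the separated molecules. The path itself has a complex of the two partners at its reactant end. How high is the saddle point from that minimum? The calculation has an 11.5 kcal/mol barrier in electronic energy above the complex of the two partners at ωB97M-V/def2-TZVP//B3LYP-D3(BJ)/def2-SVP in the gas phase. The free-energy figure from the same complex is a 13.2 kcal/mol barrier in free energy (low modes after Grimme, 1 M) above the complex of the two partners at ωB97M-V/def2-TZVP//B3LYP-D3(BJ)/def2-SVP in the gas phase.

As for the gap between the two zeros, counted from the complex of the two partners the barrier in electronic energy at B3LYP-D3(BJ)/def2-SVP in the gas phase is 7.8 kcal/mol higher than counted from the separated molecules. One caution: in a basis of this size each partner borrows the other's basis functions once the two are close, which lowers the complex and the transition state by a few kcal/mol against the separated molecules (basis-set superposition).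

Where does the step lead, once the ring is closed? The path shows a reaction energy in electronic energy between the minima at the two ends of the path at ωB97M-V/def2-TZVP//B3LYP-D3(BJ)/def2-SVP in the gas phase that comes to -56.3 kcal/mol. It also shows a reaction energy in electronic energy between the minima at the two ends of the path at B3LYP-D3(BJ)/def2-SVP in the gas phase that comes to -52.6 kcal/mol.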